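Look at which groups sit on the reacting atoms in this step: `COC(=O)CC[C:8](C)=[O+:2][BH3-:9]>>COC(=O)CC[C@H:8](C)[O:2][BH2:9]`. The step drawn here, read from left to right, is a hydride shift from boron to carbon in the Lewis adduct of a borane and a carbonyl compound. What sits on C8 on the left? You find a methyl group and a chain of two methylene groups that ends in a methyl ester, and C8 is doubly bonded to O2. What sits on O2? That oxygen bears a formal plus charge and a single bond to B9, and B9 bears a formal minus charge and three hydrogens, H9 among them. Which bonds must change? B9-H9 breaks, H9-C8 forms, and C8-O2 drops to a single bond. What do you see on the right? C8 has four different partners, namely the methyl group, the chain, O2 and the former H9, and it is drawn as a stereocentre with one defined configuration. B9 has two hydrogens, O2 links it to C8, and neither atom bears a formal charge. No structure was relaxed in a solvent model: each such model acts on the gas-phase geometries as they are; all barriers rest on electronic energies from B3LYP-D3(BJ)/def2-SVP; barriers are heights above the reactant at its lowest located minimum. This step has a barrier of 16.3 kcal/mol in the gas phase and one of 18.0 kcal/mol in a conductor-like polarizable continuum model of toluene: the change of medium shifts the barrier by +1.7 kcal/mol. With 257 steps of this class counted, the same change of medium shifts the barrier by +1.5 kcal/mol in the median, and by +1.1 kcal/mol to +1.9 kcal/mol in eight of ten; this step, itself counted, lies within that span. For a further step that belongs to this class, the barrier in the conductor-like model of toluene is estimated as the one in the gas phase plus 1.5 kcal/mol; that estimate has a margin of 0.4 kcal/mol, the farthest that the span runs from its median; the margin is on the shift alone, not on how true the continuum model is. On the present step 16.3 kcal/mol plus 1.5 kcal/mol comes out at 17.8 kcal/mol; the barrier computed in the conductor-like model of toluene is 18.0 kcal/mol, a distance of 0.2 kcal/mol, inside the margin; had nothing been added, 1.7 kcal/mol would lie between the two.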